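A: Start at the amide end of the drawing. `NC(=O)c1cc(Cl)c2c(Cl)c(C#[C:4][CH:7]3[CH2:2][CH2:6][O:1][CH2:5][CH2:3]3)n([C@H]3CCCNC3)c2n1`

B: The amide sits on a pyridine ring, on a carbon beside the ring nitrogen, and that ring is fused to a pyrrole. Each ring of the fused pair carries one chlorine.

A: The pyrrole nitrogen holds a piperidine ring, attached through a stereogenic carbon of that ring, and the piperidine nitrogen keeps its hydrogen. The pyrrole carbon beside that nitrogen holds an alkyne.

B: Follow the alkyne to its far carbon, C4, which is bonded to C7 of a saturated ring of five carbons and one oxygen. The moving part runs C2-C6-O1-C5-C3-C7, and C7 bonds back to C2 to close the ring. O1 sits across the ring from C7, bonded to C5 and C6, while C2, C3, C5 and C6 each carry two hydrogens.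

A: The source of both energies and geometries is the neural network potential OrbMol v2.

B: Our attention stays on the ring that holds O1, at the end of the alkyne rod.

A: The step is a tetrahydropyran ring moving out of its chair.

B: In the chair, C4 on C7 is axial. A chair with an axial group need not be the lower of the ring's two chairs.

A: Where does the ring go?

B: A chair lies at the start and a twist-boat at the end.

A: The forecaster treated the ring as a saturated ether and took the cost to be mostly that of the bare ring, a little softer than cyclohexane. The shorter carbon-oxygen bonds and easier torsions around O1 seemed to trim both the crest and the end form. C4 was judged a slim, linear carbon whose axial seat cost little, leaving the starting chair only faintly strained. Leaving that chair was thought to release this strain and to give the alkyne a roomy place in the twist-boat, so the end was placed a touch below the value for the parent ring. The heavy aromatic core at the far end of the rod seemed too remote to feel the motion, and any weak contact with a chlorine or the piperidine was dismissed as minor. The crest was expected to fall a little too, though by less than the end, as it still paid for eclipsing.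

B: The potential stands in for ωB97M-V in def2-TZVPD.

A: Now the energies.

B: Barriers count from the starting form, as gas-phase electronic energy.

A: The path climbs over a barrier of 9.0 kcal/mol.

B: One initial conformer underlies the barrier.

A: The second minimum sits 4.6 kcal/mol above the first.

B: From there the ring faces a return barrier of 4.4 kcal/mol.

A: The ring's puckering amplitude reads 0.59 Å at the top of the barrier, against 0.57 Å in the chair and 0.77 Å in the twist-boat.

B: The guess of 9.8 kcal/mol for the barrier proved 0.8 kcal/mol too high.

A: For the end minus the start the guess came to 5.2 kcal/mol, 0.6 kcal/mol too high.

B: Other ways out of this chair, and the other chair, were not computed.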